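`[Au+:4]<-1(<-[C:6](#[CH:5]1)CN[C:2](=[O:3])[C@@H](Oc1ccc(Cl)cc1)Cc1ccc(cc1)-c1sccc1)<-[P:1](C1CCCCC1)(C1CCCCC1)C1CCCCC1>>[Au:4](/[CH:5]=[C:6]1\C[NH+]=[C:2]([O:3]1)[C@H](Cc1ccc(cc1)-c1sccc1)Oc1ccc(Cl)cc1)<-[P:1](C1CCCCC1)(C1CCCCC1)C1CCCCC1`
Both energies and geometries are those of a neural network potential, OrbMol v2.
At the far end of the start lies a thiophene ring, attached to a benzene ring, and a methylene group links this benzene ring to a stereocentre that also carries a para-chlorophenoxy group. That stereocentre is bonded to C2, the amide carbon, whose oxygen is O3. The amide nitrogen leads through a second methylene group to C6, and C6 is triple-bonded to C5, the terminal alkyne carbon with its hydrogen. Together, C5 and C6 hold Au4 side-on. At the start Au4 carries tricyclohexylphosphine. The step is the closure of a five-membered ring by an amide oxygen on a gold-bound alkyne. In the drawing C6-O3 forms, and Au4-C6 breaks. The system is a singly charged cation, treated without a counterion.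

In the end structure, the new ring runs through O3, C2, the nitrogen, the methylene carbon and C6. C2 is now single-bonded to O3 and double-bonded to the nitrogen, which still carries a hydrogen, and C6 is double-bonded to C5 outside the ring. Au4 sits on C5 alone, with the phosphine still in place.

How far apart do C6 and O3 stand at the transition state, and does Au4 let go of C6 in step with their approach? C6-O3 passes from 2.09 Å in the transition state to 1.48 Å in the second minimum. Au4-C6 passes from 2.33 Å in the first minimum to 2.69 Å in the transition structure and to 2.96 Å in the second minimum. Does Au4 stay on C5, and what becomes of the triple bond? Au4-C5 is 2.13 Å in the transition structure, against 2.24 Å in the first minimum and 2.06 Å in the second minimum. In the first minimum C5-C6 is 1.22 Å, at the saddle point 1.25 Å, in the second minimum 1.31 Å. Does the amide carbonyl feel the new bond? O3-C2 is 1.22 Å in the first minimum, 1.23 Å at the transition state and 1.29 Å in the second minimum. How does the geometry around C5 open up? The angle Au4-C5-C6 is 78° in the first minimum, 103° at the saddle and 121° in the second minimum. The angle P1-Au4-C5 moves from 178° at the transition state to 174° in the second minimum.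

OrbMol v2 approximates ωB97M-V/def2-TZVPD; a small network trained at this level on like steps corrected its electronic energies. What does the ring closure cost, and what does it return? Numbers mean gas-phase electronic energy, counted from the starting minimum, save where noted. This step has a barrier that comes to 5.7 kcal/mol in electronic energy. The barrier rests on one initial conformer. It also has a free energy barrier of 5.6 kcal/mol at 298 K and one atmosphere (low modes treated after Grimme). The thermal terms stem from the potential without the correction. The end structure faces a barrier of 12.5 kcal/mol in electronic energy for the way back. The end lies 6.8 kcal/mol below the start in electronic energy. In free energy at 298 K, the end minus the start is -5.0 kcal/mol.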